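Start with what the drawing hands you: `C/[N+:6]([O-:2])=[CH:5]/c1ccc(F)cc1.[CH:7]#[CH:9]>>C[N:6]1[O:2][CH:9]=[CH:7][C@H:5]1c1ccc(F)cc1`. What sits on the reacting atoms? On the left, C5 carries one hydrogen and a phenyl ring with a fluorine para to the point of attachment, and a double bond joins it to N6. N6 bears a methyl group and the positive formal charge. Its other neighbour is O2, which bears the negative formal charge and nothing else. Now the other molecule. What does C7 carry? One hydrogen, and C9 carries one hydrogen too, and these two carbons share a triple bond. So the alkyne brings no substituent at all: each of its reacting carbons has hydrogen as its one group.

The step drawn here, read from left to right, is a 1,3-dipolar cycloaddition of a nitrone to an alkyne.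

Which bonds form? Two of them: C5-C7 forms, and O2-C9 forms. So each end of the alkyne is tied to one end of the nitrone, C7 to the carbon and C9 to the oxygen. Does anything break? No bond breaks as drawn. What you see instead is a change in two multiple bonds. C5-N6 drops to a single bond. C7-C9 goes from a triple bond to a double bond, and that is the one double bond in the new ring.

Now walk round the product. N6 is bound to O2, O2 to C9, C9 to C7, C7 to C5, and C5 back to N6, which gives a ring of five atoms. N6 still has its methyl group, and in the product neither N6 nor O2 has a formal charge. What has become of C5? It still has its hydrogen and the fluorinated phenyl ring, and it now has four different neighbours: that hydrogen, the ring carbon, N6 and C7. The product is drawn with one configuration at this centre.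

At the saddle point the reacting atoms form a ring of five atoms. How far have C5-C7 and O2-C9 come at that point on the path?

Energies are electronic, at B3LYP-D3(BJ)/def2-SVP in the gas phase, counted from the complex of the two partners; how far a bond has come means the share made of its change in Wiberg bond order between the path's two ends. The step has a barrier of 18.9 kcal/mol and a reaction energy of -37.6 kcal/mol. The saddle point in numbers: C5-C7 2.20 Å (bond order 0.34) and O2-C9 2.06 Å (bond order 0.35). On the mean the two forming bonds have come 32% of their way at the saddle point; the 258 steps of its class computed alike show a median of 31%, eight of ten between 28% and 33%: this step lies at the upper edge of that span, within a point of its end. Halved at the median of their reaction energies, -43.2 kcal/mol, these steps show a median of 29% at the saddle points of the more downhill half and of 32% in the other half: in this class the bonds have come less far at the saddle points of the more downhill steps; this step is of the less downhill half. Beside two other classes computed alike, from the most downhill on, each with its median reaction energy and the median of how far the bonds have come at its saddle points: this step's class, 258 steps: -43.2 kcal/mol, 31%; a 1,3-dipolar cycloaddition of a nitrone to a thiocarbonyl group, 32 steps: -15.2 kcal/mol, 34%; a 1,3-shift of a silyl group from carbon to oxygen, 171 steps: -7.8 kcal/mol, 54%. Within 3 points of the median of this step's class: there lie eight of ten or more of its steps, and so much a next step of the class has to allow for; less far the more downhill that next step is.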